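Here is the step as drawn: `CO[C:2]([N-:1][N+:3]#[C:7]C)=[O:6]>>CO[c:2]1[n:1][n:3][c:7](C)[o:6]1`. What sits at the reacting atoms? C7 carries a methyl group and is triply bonded to N3, which bears the formal positive charge. N1 bears the formal negative charge and links N3 to C2, and C2 carries a methoxy group and the carbonyl oxygen O6. As drawn, from left to right, this step is a ring closure of an N-acyl nitrile imine to a 1,3,4-oxadiazole. The ring closes through the carbonyl oxygen of the alkoxycarbonyl group on nitrogen, not through that group's alkoxy oxygen. What changes among the bonds you can see? C7-O6 is the one new bond, and it closes the ring. Is any bond gone? None breaks in the drawing. C2-O6 drops to a single bond, and N1-C2 rises to a double bond. C7-N3, triple on the left, is a double bond on the right. And the product? You are looking at a neutral five-membered ring, the oxadiazole, with its formal charges gone. Reaction energies are differences between the reactant and the product, each at its lowest located minimum; electronic energies in the gas phase are used throughout; the geometries come from B3LYP-D3(BJ)/def2-SVP and stay the same at both levels. At B3LYP-D3(BJ)/def2-SVP this step's reaction energy is -21.8 kcal/mol; at ωB97M-V/def2-TZVP it is -30.1 kcal/mol: a shift of -8.3 kcal/mol. Among the 134 steps counted for this class, the median shift is -8.9 kcal/mol and eight of ten fall between -9.7 kcal/mol and -8.1 kcal/mol; this step is among those counted and lies inside that span. On a further step of the class, the estimate of the reaction energy at ωB97M-V/def2-TZVP is the value at B3LYP-D3(BJ)/def2-SVP less 8.9 kcal/mol, with a margin of 0.8 kcal/mol, as far as that span reaches from the median; it is the shift's spread that the margin measures: how near either level comes to the true value is another matter. For this step the rule yields -21.8 kcal/mol less 8.9 kcal/mol, that is -30.7 kcal/mol, against -30.1 kcal/mol at ωB97M-V/def2-TZVP, a gap of 0.6 kcal/mol, inside the margin.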